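In `F[C:3]F.FC(F)(F)[C:1]1=[CH:8]CCCC1>>FC(F)(F)[C@:1]12CCCC[C@H:8]1[C:3]2(F)F` two bonds have to be made, C3-C1 and C3-C8. No bond is drawn as breaking, and C1-C8 drops to a single bond.

As drawn, from left to right, this step is an addition of a singlet carbene to an alkene (cyclopropanation).

Partner A is `F[C:3]F`, which bears C3, and partner B is `FC(F)(F)[C:1]1=[CH:8]CCCC1`, which bears C1 and C8.

C3 carries two fluorines and nothing else. C1 carries the trifluoromethyl group and C8 a hydrogen, and both atoms belong to the ring of partner B. The two alkene carbons therefore differ, and each has to end up bonded to C3. How long are the two new contacts at the saddle point, and do they differ as well?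

The optimised saddle point, with a single imaginary frequency of 397i cm-1, has C3-C1 at 2.53 Å and C3-C8 at 1.95 Å at the transition state. The path ends with C3-C1 measuring 1.50 Å at the product end of the path and C3-C8 measuring 1.48 Å.

Bond orders are Wiberg bond orders in the IAO basis and charges are IAO charges, at B3LYP-D3(BJ)/def2-SVP. How far has each bond come at the saddle point? The structure there holds C3-C1 with a bond order of 0.34 at the transition state, C3-C8 with a bond order of 0.45 and C1-C8 with a bond order of 1.43. In terms of progress, C3-C1 has made 35% of its change in bond order, and C3-C8 has made 45% of its change in bond order.

Where does this point lie between the two ends? Here the two forming bonds have made 40% of their change in bond order on average, and the transition state is central.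

Does anything stand between the two ends of the path, or is this one passage? In the calculation, along the path the bonds change in one stage.

Which partner gives electrons on the way to the saddle point? The charges answer directly: partner B has given up 0.11 e of charge at the transition state, and partner A has taken up 0.11 e of charge at the transition state.

How do the frontier orbitals of the two separate partners line up? For this pair, the gap from the HOMO of partner A to the LUMO of partner B at B3LYP-D3(BJ)/def2-SVP, 7.9 eV, is larger than the gap from the HOMO of partner B to the LUMO of partner A at B3LYP-D3(BJ)/def2-SVP, 4.9 eV.

How high is the climb to the saddle point? Unless something else is named, an energy here is a free energy (harmonic, 1 M) at ωB97M-V/def2-TZVP on geometries from B3LYP-D3(BJ)/def2-SVP in the gas phase and a barrier is counted from the separated molecules. For this step the calculation gives a 21.6 kcal/mol barrier at ωB97M-V/def2-TZVP//B3LYP-D3(BJ)/def2-SVP in the gas phase, in free energy (harmonic, 1 M), above the separated molecules.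

Where does the step end? It ends with a reaction energy of -30.9 kcal/mol at ωB97M-V/def2-TZVP//B3LYP-D3(BJ)/def2-SVP in the gas phase, in free energy (harmonic, 1 M), between the separate, relaxed molecules of the two sides.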